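Two bonds have to form in `O=C(C(F)(F)F)[C:1]#[N+:8][S-:9].C/[CH:3]=[N:4]/C>>C[C@@H:3]1[C:1](C(=O)C(F)(F)F)=[N:8][S:9][N:4]1C`: C1-C3 and S9-N4. Nothing is drawn as breaking outright. C3-N4 drops to a single bond, and C1-N8, drawn triple on the left, stands double on the right. The product is a five-membered ring.

The step drawn here, read from left to right, is a 1,3-dipolar cycloaddition of a nitrile sulfide to an imine. This way round is computed here as a rival to the other one; whether partners of these two kinds take it in an experiment is not said here.

Partner A is `O=C([C:1]#[N+:8][S-:9])C(F)(F)F`, which bears C1, N8 and S9, and partner B is `C/[CH:3]=[N:4]/C`, which bears C3 and N4. C1 carries a carbonyl group that bears the trifluoromethyl group. N8 has a formal positive charge and S9 a formal negative one. C3 carries a methyl group and a hydrogen, and N4 carries a methyl group. The atoms C1 and S9 are the two ends of one chain, and they meet the two ends of the C3-N4 bond.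

Which way round do the frontier orbitals of the two partners lie closest? Here the gap from the HOMO of partner A to the LUMO of partner B at B3LYP-D3(BJ)/def2-SVP, 7.3 eV, is larger than the gap from the HOMO of partner B to the LUMO of partner A at B3LYP-D3(BJ)/def2-SVP, 3.0 eV.

How far apart do the reacting atoms stand at the top of the path? The calculation locates a saddle point with a single imaginary frequency of 367i cm-1. The optimised structure has 2.08 Å for C1-C3 and 2.68 Å for S9-N4 at the transition state. The ring at the product end of the path has a C1-C3 distance of 1.53 Å at the product end of the path and an S9-N4 distance of 1.75 Å.

By bond order is meant the Wiberg bond order in the IAO basis, by charge the IAO charge, at B3LYP-D3(BJ)/def2-SVP. With that measure, how far has each new bond come? C1-C3 stands at 36% of its change in bond order at the transition state, and S9-N4 stands at 25% of its change in bond order. Among the bonds already present, the saddle point has a C1-N8 bond order of 1.97 and a C3-N4 bond order of 1.60.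

Where on the path does this point lie? On average the two forming bonds stand at 31% of their change in bond order, and this is an early transition state. The path runs in one stage.

How do the two new bonds share the motion across the saddle point? Of the stretching of the two forming bonds in the imaginary mode, C1-C3 makes up 82%.

How high is the climb to this point? Barriers are counted from the complex of the two partners; unless something else is named they are given in electronic energy, in the gas phase, at ωB97M-V/def2-TZVP//B3LYP-D3(BJ)/def2-SVP. The step has a barrier in electronic energy above the complex of the two partners at ωB97M-V/def2-TZVP//B3LYP-D3(BJ)/def2-SVP in the gas phase that comes to 21.7 kcal/mol.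

What does it cost to bend each partner into shape? The electronic distortion energy of partner B at B3LYP-D3(BJ)/def2-SVP in the gas phase, 7.7 kcal/mol, is smaller than that of partner A, 19.1 kcal/mol. Against that cost stands an electronic interaction energy of -19.5 kcal/mol between the two distorted partners at the transition state at B3LYP-D3(BJ)/def2-SVP in the gas phase.

Where does the step end, once the ring has closed? It ends with a reaction energy in electronic energy between the minima at the two ends of the path at ωB97M-V/def2-TZVP//B3LYP-D3(BJ)/def2-SVP in the gas phase that comes to -36.1 kcal/mol.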